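Start with what is drawn in `c1cc([C:2]#[C:6][CH2:4][O:5][CH:9]=[CH2:7])co1`. A furan ring sits on C2, one end of the alkyne. The other alkyne carbon, C6, carries the methylene C4, and C4 is tied through O5 to a vinyl group made of C9 and the terminal C7. In `c1cc([C:2]([CH2:7][CH:9]=[O:5])=[C:6]=[CH2:4])co1` the furan is still on C2, but C2 now bears a two-carbon chain that ends in an aldehyde. C7-C2 forms and O5-C4 breaks. C9-O5 rises to a double bond, as does C4-C6, while C7-C9 drops to a single bond and C6-C2 goes from triple to double. The reacting atoms form a ring of six atoms at the transition state.

The forecaster reasoned that the step is a concerted sigmatropic shift of the Claisen type. It expected a barrier somewhat above that of an allyl vinyl ether, since the linear alkyne would have to bend and an allene would be made. The forecaster thought that the furan on C2 could give only slight help. For the reaction energy, the forecaster argued that the new carbonyl should pay well, while the change from alkyne to allene was expected to give back nothing or cost a bit.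

A word on conventions: what follows is electronic energy at ωB97M-V/def2-TZVP on geometries from B3LYP-D3(BJ)/def2-SVP in the gas phase wherever nothing else is named, with each barrier counted from the reactant at its lowest located minimum. For this shift the calculation finds a barrier of 33.9 kcal/mol in electronic energy above the reactant at its lowest located minimum at ωB97M-V/def2-TZVP//B3LYP-D3(BJ)/def2-SVP in the gas phase. On the height of the climb, the blind forecast of 31.0 kcal/mol for the barrier in electronic energy above the reactant at its lowest located minimum at ωB97M-V/def2-TZVP//B3LYP-D3(BJ)/def2-SVP in the gas phase came out 2.9 kcal/mol too low. The blind forecast of -12.0 kcal/mol for the reaction energy in electronic energy between the separate, relaxed molecules of the two sides at ωB97M-V/def2-TZVP//B3LYP-D3(BJ)/def2-SVP in the gas phase came out 9.1 kcal/mol too high.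

The same saddle point can be quoted in other kinds of energy. With vibrations at their ground level included, going from electronic energy to electronic energy with zero-point energy at B3LYP-D3(BJ)/def2-SVP in the gas phase lowers the barrier, counted from the reactant at its lowest located minimum, by 1.9 kcal/mol. One step on, going from electronic energy to enthalpy at B3LYP-D3(BJ)/def2-SVP in the gas phase lowers the barrier, counted from the reactant at its lowest located minimum, by 2.2 kcal/mol.

The free energy of activation is the gap in free energy between the saddle point and the starting material, the quantity that enters a rate.

For this saddle point the result is a barrier of 33.3 kcal/mol in free energy (harmonic, 1 M) above the reactant at its lowest located minimum at ωB97M-V/def2-TZVP//B3LYP-D3(BJ)/def2-SVP in the gas phase. With the soft vibrations handled differently, going from electronic energy to free energy (low modes after Grimme, 1 M) at B3LYP-D3(BJ)/def2-SVP in the gas phase lowers the barrier, counted from the reactant at its lowest located minimum, by 1.3 kcal/mol.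

The starting point of the count is also a choice. Taken from where the path itself ends on the reactant side, one obtains a barrier of 32.6 kcal/mol in electronic energy above the minimum at the reactant end of the path at ωB97M-V/def2-TZVP//B3LYP-D3(BJ)/def2-SVP in the gas phase.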